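Before any energy, what do the drawn structures actually say? Here is the step: `C=C/[CH:1]=[N+:2](/C)[O-:5].C1COC([C:9]#[CH:4])O1>>C=C[C@H:1]1[N:2](C)[O:5][CH:4]=[C:9]1C1OCCO1`. On the left, C1 carries one hydrogen and a vinyl group and is double-bonded to N2. N2 carries a methyl group and O5, with a formal positive charge on N2 and a formal negative charge on O5. In the other molecule, C4 is the end of the triple bond and bears a hydrogen, while C9 bears a saturated ring that holds two oxygen atoms. As drawn, from left to right, this step is a 1,3-dipolar cycloaddition of a nitrone to an alkyne.

Which bonds have to change? Two bonds form, C1-C9 and O5-C4. C1-N2 drops to a single bond, and C9-C4 is drawn triple on the left and double on the right. At the saddle point, the reacting atoms C1, N2, O5, C4 and C9 form a ring of five atoms.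

Where does that saddle point come from? It was optimised at B3LYP-D3(BJ)/def2-SVP, and so were the minima on both sides. Every other level is a single point on those geometries. A barrier belongs to a level, and a careful reader has to ask what that means for this one. How far from the reference does each other level stand? How high is the barrier at each of them? Does the reaction energy differ from level to level as well? Unless something else is named, barriers are counted from the complex of the two partners and given in electronic energy, in the gas phase, at B3LYP-D3(BJ)/def2-SVP.

Begin with the shifts. For the first of the other levels, with B3LYP-D3(BJ)/def2-SVP as the reference, M06-2X/6-31G(d)//B3LYP-D3(BJ)/def2-SVP moves the barrier, counted from the complex of the two partners, by no more than 0.6 kcal/mol, in electronic energy in the gas phase: the two values count as about the same. Next, with B3LYP-D3(BJ)/def2-SVP as the reference, PBE0-D3(BJ)/def2-SVP//B3LYP-D3(BJ)/def2-SVP gives a barrier, counted from the complex of the two partners, that is 2.4 kcal/mol lower, in electronic energy in the gas phase. Keeping that functional and taking another basis set, with B3LYP-D3(BJ)/def2-SVP as the reference, PBE0-D3(BJ)/def2-TZVP//B3LYP-D3(BJ)/def2-SVP moves the barrier, counted from the complex of the two partners, by no more than 0.4 kcal/mol, in electronic energy in the gas phase: the two values count as about the same. One level remains, and with B3LYP-D3(BJ)/def2-SVP as the reference, ωB97X-D/def2-SVP//B3LYP-D3(BJ)/def2-SVP gives a barrier, counted from the complex of the two partners, that is 1.4 kcal/mol higher, in electronic energy in the gas phase.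

With the shifts in hand, what are the barriers themselves? On the geometries optimised at B3LYP-D3(BJ)/def2-SVP, the saddle point's and those of the minima on both sides, the barrier in electronic energy above the complex of the two partners in the gas phase comes to 16.7 kcal/mol at B3LYP-D3(BJ)/def2-SVP, 17.3 kcal/mol at M06-2X/6-31G(d), 14.3 kcal/mol at PBE0-D3(BJ)/def2-SVP, 16.3 kcal/mol at PBE0-D3(BJ)/def2-TZVP and 18.1 kcal/mol at ωB97X-D/def2-SVP.

The last quantity to ask for is the energy between the two ends of the path, and each value has to be read with its own level attached. The level of the geometry gives a reaction energy that comes to -36.9 kcal/mol between the minima at the two ends of the path, in electronic energy at B3LYP-D3(BJ)/def2-SVP in the gas phase. Next stands a reaction energy that comes to -43.8 kcal/mol between the minima at the two ends of the path, in electronic energy at M06-2X/6-31G(d)//B3LYP-D3(BJ)/def2-SVP in the gas phase. Then comes a reaction energy that comes to -45.0 kcal/mol between the minima at the two ends of the path, in electronic energy at PBE0-D3(BJ)/def2-SVP//B3LYP-D3(BJ)/def2-SVP in the gas phase. After that there is a reaction energy that comes to -41.7 kcal/mol between the minima at the two ends of the path, in electronic energy at PBE0-D3(BJ)/def2-TZVP//B3LYP-D3(BJ)/def2-SVP in the gas phase. The remaining level has a reaction energy that comes to -44.0 kcal/mol between the minima at the two ends of the path, in electronic energy at ωB97X-D/def2-SVP//B3LYP-D3(BJ)/def2-SVP in the gas phase.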